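To get across `C[C:4](C)=[N+:5](c1cc(F)cc(F)c1)[BH3-:3]>>C[CH:4](C)[N:5](c1cc(F)cc(F)c1)[BH2:3]`, H3-C4 has to form and B3-H3 has to break: hydrogen H3 leaves boron B3 and ends up on carbon C4. One molecule goes in and one comes out, with no partner and no by-product. B3 and C4 are both bonded to N5, so H3 moves between two atoms on the same nitrogen. At the start B3 carries three hydrogens, H3 among them, and a formal negative charge, while N5 carries a formal positive charge and a double bond to C4. C4 bears two methyl groups and no hydrogen. The third neighbour of N5 is a carbon of a six-membered benzene ring, and that ring has two fluorine atoms, each meta to N5. As H3 moves over, C4-N5 drops to a single bond. What is new in the product is the carbon-hydrogen bond at C4, now a saturated carbon with one hydrogen, and a neutral, three-coordinate B3 with two hydrogens left, next to a neutral N5. A card (a summary in numbers, counted over reactions of one class) of this reaction's class rests on 57 reactions that we have computed ourselves; each is, as drawn, a hydride shift from boron to carbon in the Lewis adduct of a borane and an imine; without exception they start from the adduct of borane, dimethylborane, or another borane with a hydrogen on boron, and the N-methylimine of cyclobutanone, an imine of formaldehyde, an imine of acetone, or an N-methyl ketimine with two identical carbon groups on the imine carbon, and have their barrier counted from that adduct, not from the free reactants. At ωB97M-V/def2-TZVP//B3LYP-D3(BJ)/def2-SVP in the gas phase, all energies are electronic; a barrier counts from the minimum at the reactant end of the path. The card's median barrier is 25.1 kcal/mol, and eight of ten of its barriers lie between 20.9 kcal/mol and 28.8 kcal/mol. As an estimate for a member left out, the median of the others has a mean absolute error of 2.6 kcal/mol; for 49% of the members it lies within two kcal/mol. The other members' median gives this reaction 25.1 kcal/mol. Computed, this reaction's barrier comes to 24.8 kcal/mol. This barrier lies inside the span in which eight of ten of the card's barriers lie. Estimate and calculation lie 0.3 kcal/mol apart, the estimate too high; on the mean the card errs by 2.6 kcal/mol, so this miss is the smaller. At the saddle point, for H3-C4 eight of ten of the card's reactions have 1.88 Å to 1.99 Å, the card estimates 1.92 Å, and the calculation gives 1.99 Å; for B3-H3 eight of ten of the card's reactions have 1.25 Å to 1.27 Å, the card estimates 1.26 Å, and the calculation gives 1.25 Å.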